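`Fc1ccc([C:9]#[N+:3][O-:8])cc1.OC[C:2]#[CH:1]`

The question: how high is the barrier of this step, and what is its reaction energy, at each level of theory applied to the structures of one optimisation?

In the first reactant, C9 carries a fluorinated benzene ring and is bonded to N3, which has a formal positive charge; N3 in turn is bonded to the terminal O8, which has a formal negative charge. In the second reactant, the triple bond joins C2, which carries a hydroxymethyl group, to the end carbon C1, which carries one hydrogen. The reaction as drawn is `Fc1ccc([C:9]#[N+:3][O-:8])cc1.OC[C:2]#[CH:1]>>OC[c:2]1[c:9](-c2ccc(F)cc2)[n:3][o:8][cH:1]1`. The step drawn here, read from left to right, is a 1,3-dipolar cycloaddition of a nitrile oxide to an alkyne.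

Two bonds form, C9-C2 and O8-C1, and the drawn product has a five-membered ring of C9, N3, O8, C1 and C2. At the saddle point the reacting atoms form a ring of five atoms. The saddle point and the minima on both sides were optimised at B3LYP-D3(BJ)/def2-SVP, and every other level named below is a single point on those geometries.

How high does the saddle point stand, and how far does the number differ from level to level? What reaction energy goes with each level? Here the level is B3LYP-D3(BJ)/def2-SVP in the gas phase, energies are told in electronic energy and a barrier is measured from the separated molecules, save where something else is named. The calculation gives a barrier of 10.5 kcal/mol in electronic energy above the separated molecules at B3LYP-D3(BJ)/def2-SVP in the gas phase. For the whole step it returns a reaction energy of -83.4 kcal/mol in electronic energy between the separate, relaxed molecules of the two sides at B3LYP-D3(BJ)/def2-SVP in the gas phase.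

Three levels share one functional and differ in basis set, and they come one basis set after another. The first of them yields a barrier of 13.9 kcal/mol in electronic energy above the separated molecules at M06-2X/6-31G(d)//B3LYP-D3(BJ)/def2-SVP in the gas phase. The whole step comes out with a reaction energy of -89.9 kcal/mol in electronic energy between the separate, relaxed molecules of the two sides at M06-2X/6-31G(d)//B3LYP-D3(BJ)/def2-SVP in the gas phase. With B3LYP-D3(BJ)/def2-SVP as the reference, M06-2X/6-31G(d)//B3LYP-D3(BJ)/def2-SVP gives a barrier, counted from the separated molecules, that is 3.4 kcal/mol higher, in electronic energy in the gas phase.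

The second basis set brings a barrier of 15.6 kcal/mol in electronic energy above the separated molecules at M06-2X/6-311+G(d,p)//B3LYP-D3(BJ)/def2-SVP in the gas phase. Beside it stands a reaction energy of -82.3 kcal/mol in electronic energy between the separate, relaxed molecules of the two sides at M06-2X/6-311+G(d,p)//B3LYP-D3(BJ)/def2-SVP in the gas phase. With B3LYP-D3(BJ)/def2-SVP as the reference, M06-2X/6-311+G(d,p)//B3LYP-D3(BJ)/def2-SVP gives a barrier, counted from the separated molecules, that is 5.1 kcal/mol higher, in electronic energy in the gas phase.

The third basis set yields a barrier of 17.7 kcal/mol in electronic energy above the separated molecules at M06-2X/def2-TZVP//B3LYP-D3(BJ)/def2-SVP in the gas phase. For the whole step there is a reaction energy of -80.5 kcal/mol in electronic energy between the separate, relaxed molecules of the two sides at M06-2X/def2-TZVP//B3LYP-D3(BJ)/def2-SVP in the gas phase. With B3LYP-D3(BJ)/def2-SVP as the reference, M06-2X/def2-TZVP//B3LYP-D3(BJ)/def2-SVP gives a barrier, counted from the separated molecules, that is 7.2 kcal/mol higher, in electronic energy in the gas phase.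

Two levels with other functionals remain. The first of these has a barrier of 12.6 kcal/mol in electronic energy above the separated molecules at PBE0-D3(BJ)/def2-TZVP//B3LYP-D3(BJ)/def2-SVP in the gas phase. Its figure for the whole step is a reaction energy of -85.3 kcal/mol in electronic energy between the separate, relaxed molecules of the two sides at PBE0-D3(BJ)/def2-TZVP//B3LYP-D3(BJ)/def2-SVP in the gas phase. With B3LYP-D3(BJ)/def2-SVP as the reference, PBE0-D3(BJ)/def2-TZVP//B3LYP-D3(BJ)/def2-SVP gives a barrier, counted from the separated molecules, that is 2.1 kcal/mol higher, in electronic energy in the gas phase.

The last one puts the saddle point at a barrier of 14.3 kcal/mol in electronic energy above the separated molecules at ωB97M-V/def2-TZVP//B3LYP-D3(BJ)/def2-SVP in the gas phase. The two sides of the step are separated by a reaction energy of -85.3 kcal/mol in electronic energy between the separate, relaxed molecules of the two sides at ωB97M-V/def2-TZVP//B3LYP-D3(BJ)/def2-SVP in the gas phase. With B3LYP-D3(BJ)/def2-SVP as the reference, ωB97M-V/def2-TZVP//B3LYP-D3(BJ)/def2-SVP gives a barrier, counted from the separated molecules, that is 3.8 kcal/mol higher, in electronic energy in the gas phase.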